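`F[C:4]([CH:2]=[CH2:5])=[CH2:8].CN(C)/[CH:7]=[CH:3]/C=O`

Two new bonds have to be made here: C5-C7 forms and C8-C3 forms, and each joins a carbon of one molecule to a carbon of the other. Nothing has to be broken outright; the other changes are changes of bond order. C5-C2 drops to a single bond, C4-C8 drops to a single bond, C7-C3 drops to a single bond, and C2-C4 rises to a double bond. The whole reaction, with its labels, is `F[C:4]([CH:2]=[CH2:5])=[CH2:8].CN(C)/[CH:7]=[CH:3]/C=O>>CN(C)[C@H:7]1[CH2:5][CH:2]=[C:4](F)[CH2:8][C@@H:3]1C=O`.

One partner is the diene `C=CC(=C)F`, labelled `F[C:4]([CH:2]=[CH2:5])=[CH2:8]`. Its four-carbon chain runs C8, C4, C2, C5, with a double bond at each end of the chain and a single bond in the middle. C8 and C5 are the two methylene ends, C2 carries one hydrogen, and C4 carries the fluorine. The other partner is the alkene `CN(C)/C=C/C=O`, labelled `CN(C)/[CH:7]=[CH:3]/C=O`. Its double bond lies between C7 and C3, and each of these carbons carries one hydrogen. C7 also carries the dimethylamino group, attached through nitrogen, and C3 carries the formyl group. As drawn, these two groups stand on opposite sides of the double bond. The fluorine thus sits on an inner carbon of the diene, and both groups of the alkene sit directly on its two alkene carbons.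

The product `CN(C)[C@H]1CC=C(F)C[C@@H]1C=O`, labelled `CN(C)[C@H:7]1[CH2:5][CH:2]=[C:4](F)[CH2:8][C@@H:3]1C=O`, is a cyclohexene: a ring of six carbons running C7, C5, C2, C4, C8, C3 and back to C7. Its ring double bond lies between C2 and C4, and the fluorine stays on C4, on that double bond. C5 and C8 are now ring methylene groups. The dimethylamino group stays on C7 and the formyl group on C3, on two neighbouring ring carbons, each drawn with a defined configuration. The formyl-bearing C3 and the fluorine-bearing C4 have one methylene, C8, between them.

For this reaction's class there is a card, counted over 49 reactions that we computed ourselves; as drawn, each is a Diels-Alder reaction, and each has a path that joins its two ends; all of them are computed here along the path that puts the dienophile's carbonyl, cyano or nitro group endo (under the diene, towards its two inner carbons) and places the carbon that bears it 1,3 to the diene's substituted carbon on the new ring, and pair a 2-substituted open-chain diene with an (E)-1,2-disubstituted alkene. The level is ωB97M-V/def2-TZVP//B3LYP-D3(BJ)/def2-SVP in the gas phase, the energies are electronic, and a barrier counts from the separated molecules. Eight of ten barriers of the card lie between 15.5 kcal/mol and 25.4 kcal/mol; the median is 19.3 kcal/mol. The card's test on itself: each member is left out in turn and given the median of the others; the mean absolute error is 3.1 kcal/mol, and 37% of the estimates lie within two kcal/mol. The card's estimate for this reaction, made without it, comes to 19.3 kcal/mol. Computed for this reaction itself, the barrier is 28.5 kcal/mol. This barrier lies over the upper end of the span in which eight of ten of the card's barriers lie. The estimate came out 9.2 kcal/mol too low, a miss larger than the card's mean error of 3.1 kcal/mol. At the saddle point, C5-C7 measures 2.07 Å to 2.22 Å in eight of ten of the card's reactions, 2.15 Å by the card's estimate and 2.13 Å in the calculation; C8-C3 measures 2.24 Å to 2.47 Å in eight of ten of the card's reactions, 2.33 Å by the card's estimate and 2.23 Å in the calculation. As judged by how far its bonds have changed, the saddle point is central.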